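Start with the drawings: `C/[N:7]=[C:1](/[N:5]=[N+:3]=[N-:6])c1ccc(OC)cc1` and `C/[N:7]=[C:1](/[N:5]=[N+:3]=[N-:6])C(C)(C)C`. C1 carries three things: the azide chain through N5, the imine nitrogen N7, which holds a methyl group, and the group that varies, a 4-methoxyphenyl ring in one member and a tert-butyl group in the other. C1 is bonded to both N7 and N5, and the varied group sits on C1 itself, a reacting atom. N6, the far end of the azide chain, has to reach N7, and N7-N6 is the one bond that forms. Each product holds a five-membered ring of one carbon and four nitrogens. The aryl case in full: `COc1ccc(/[C:1](=[N:7]\C)[N:5]=[N+:3]=[N-:6])cc1>>COc1ccc(-[c:1]2[n:7](C)[n:6][n:3][n:5]2)cc1`.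

The forecaster reasoned that the closure would depend on how nucleophilic N7 is. It reasoned that the 4-methoxyphenyl ring would conjugate with the carbon-nitrogen double bond and push electron density onto N7. The ring should also spread the developing charge of the cyclic transition state over the arene. The forecaster thought that the tert-butyl group would give only weak inductive donation and press against the methyl group on N7. The forecaster concluded that the 4-methoxyphenyl member would close with the lower barrier, and it guessed a size for the gap as well.

Barriers are counted from the reactant at its lowest located minimum; unless something else is named they are given in electronic energy, in the gas phase, at ωB97M-V/def2-TZVP//B3LYP-D3(BJ)/def2-SVP. The blind forecast that the 4-methoxyphenyl member would have the lower barrier does not hold: the barrier in electronic energy above the reactant at its lowest located minimum at ωB97M-V/def2-TZVP//B3LYP-D3(BJ)/def2-SVP in the gas phase for the 4-methoxyphenyl member, 13.7 kcal/mol, is higher than that for the tert-butyl member, 12.3 kcal/mol. On the size of the gap, the blind forecast of 2.0 kcal/mol for the gap by which the 4-methoxyphenyl member would lie below the other, both barriers taken in electronic energy above the reactant at its lowest located minimum at ωB97M-V/def2-TZVP//B3LYP-D3(BJ)/def2-SVP in the gas phase, came out 3.4 kcal/mol too large. From one member to the other, the barrier in electronic energy above the reactant at its lowest located minimum at ωB97M-V/def2-TZVP//B3LYP-D3(BJ)/def2-SVP in the gas phase of the tert-butyl member lies 1.4 kcal/mol below that of the 4-methoxyphenyl member.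

Now the two transition states. The bond orders are of Wiberg's kind, in the IAO basis, at B3LYP-D3(BJ)/def2-SVP. On where the saddle point sits along the path, the transition state is early in both members. The bond to ask about is N7-N6, the new bond of the closure, with N7 bonded directly to the carbon that bears the varied group. N7-N6 at the transition state of the 4-methoxyphenyl member, 2.20 Å, and that bond at the transition state of the tert-butyl member, 2.23 Å, are about the same.

Where each closure ends: the reaction energy in electronic energy between the separate, relaxed molecules of the two sides at ωB97M-V/def2-TZVP//B3LYP-D3(BJ)/def2-SVP in the gas phase for the tert-butyl member, -26.8 kcal/mol, is lower than that for the 4-methoxyphenyl member, -23.7 kcal/mol. The two barriers once more, on the geometry's own energies: the barrier in electronic energy above the reactant at its lowest located minimum at B3LYP-D3(BJ)/def2-SVP in the gas phase for the tert-butyl member, 11.7 kcal/mol, is lower than that for the 4-methoxyphenyl member, 12.8 kcal/mol.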